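`O=C[C:8]([CH:6]=[CH2:9])=[CH2:2].c1ccc([CH:5]=[S:1])cc1`

We change one thing on this board: the group on C5. One member carries phenyl there, the other cyclopropyl, and everything else in the two reactions stays as drawn. Let us write out the phenyl case first, `O=C[C:8]([CH:6]=[CH2:9])=[CH2:2].c1ccc([CH:5]=[S:1])cc1>>O=C[C:8]1=[CH:6][CH2:9][S:1][C@@H:5](c2ccccc2)[CH2:2]1`, and beside it the cyclopropyl partner, `C1CC1[CH:5]=[S:1]`, which meets the same diene, `O=C[C:8]([CH:6]=[CH2:9])=[CH2:2]`.

Reading the drawing, we see two new bonds, C2-C5 and C9-S1, and a ring of six atoms closes in the product. In that ring C8-C6 rises to a double bond, C2-C8 and C6-C9 drop to single bonds, and C5-S1 drops to a single bond. C8 keeps its aldehyde group throughout. C5 is an atom that gains a bond, and the group we varied sits directly on it.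

Three questions, then. What does the swap do to the barrier? Which new bond differs between the two transition states, and in which direction? How evenly do the bonds change in each member?

For the energies that come, energies are given in electronic energy at ωB97M-V/def2-TZVP//B3LYP-D3(BJ)/def2-SVP in the gas phase and a barrier is counted from the separated molecules, unless something else is named. The members are compared by their exo transition states, and the endo ones are left out. Now the barrier: from the cyclopropyl member to the phenyl member the barrier in electronic energy above the separated molecules at ωB97M-V/def2-TZVP//B3LYP-D3(BJ)/def2-SVP in the gas phase goes down by 2.3 kcal/mol, from 10.5 kcal/mol to 8.2 kcal/mol.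

We begin at the group's own atom, C5, and its new bond. C2-C5 at the transition state of the phenyl member, 2.35 Å, is longer than that bond at the transition state of the cyclopropyl member, 2.31 Å. Across the ring, the bond at sulfur comes next: C9-S1 at the transition state of the phenyl member, 2.43 Å, is shorter than that bond at the transition state of the cyclopropyl member, 2.53 Å.

To say how far these bonds have come, bond orders are Wiberg bond orders in the IAO basis, at B3LYP-D3(BJ)/def2-SVP. The mean share of their change in bond order that the two forming bonds have made at the transition state of the cyclopropyl member, 32%, and that at the transition state of the phenyl member, 35%, are about the same. As for the place on the path, the transition state is early in both members.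

How evenly do the two bonds change? The synchronicity at the transition state of the cyclopropyl member, 0.99, is larger than that at the transition state of the phenyl member, 0.87, and C9-S1 and C2-C5 are about equally far along at the transition state of the cyclopropyl member.

Where does the step end? The reaction energy in electronic energy between the separate, relaxed molecules of the two sides at ωB97M-V/def2-TZVP//B3LYP-D3(BJ)/def2-SVP in the gas phase for the cyclopropyl member, -44.9 kcal/mol, and that for the phenyl member, -44.0 kcal/mol, are about the same.

We also keep a second pair of barriers on the board. The barrier in electronic energy above the separated molecules at B3LYP-D3(BJ)/def2-SVP in the gas phase for the phenyl member, 2.7 kcal/mol, is lower than that for the cyclopropyl member, 4.7 kcal/mol.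

Does the C9-S1 distance at the transition state go along with the barrier here?

In this pair the lower barrier in electronic energy above the separated molecules at ωB97M-V/def2-TZVP//B3LYP-D3(BJ)/def2-SVP in the gas phase goes with the shorter C9-S1 distance at the transition state.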